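In `Cc1cc[c:8]([O:9]/[CH:2]=[N:1]/c2ccccc2)cc1>>Cc1cc[c:8]([N:1](c2ccccc2)[CH:2]=[O:9])cc1`, one bond has to be made, C8-N1, and one has to be broken, C8-O9. As drawn, from left to right, this step is a Chapman rearrangement. On the left stands an aryl formimidate, `Cc1cc[c:8]([O:9]/[CH:2]=[N:1]/c2ccccc2)cc1`, in which a chain of three atoms, O9, C2 and N1, links a para-methylphenyl ring to an unsubstituted phenyl ring. C8 is the ring carbon para to the methyl group, and both ring carbons flanking it bear hydrogen. O9 has two neighbours, C8 and C2, each joined to it by a single bond. C2 bears one hydrogen and is joined to N1 by a double bond. N1 also has two neighbours, C2 and the ipso carbon of the phenyl ring. On the right stands a formamide, `Cc1cc[c:8]([N:1]([CH:2]=[O:9])c2ccccc2)cc1`, whose nitrogen bears two aryl rings. N1 has three neighbours in this molecule: C8, C2 and the ipso carbon of the phenyl ring. O9 has a single neighbour, C2, the formyl carbon, which bears one hydrogen. Across the arrow, O9-C2 rises to a double bond and C2-N1 drops to a single bond. O9 and N1 are the two ends of the chain through C2, and C8 is bonded to one end on the left and to the other end on the right. Both sides are neutral as drawn and share one molecular formula, which makes the two molecules isomers. Each reaction energy is taken between the reactant and the product, each at its lowest located minimum; the comparison is of electronic energies in the gas phase; the geometries come from B3LYP-D3(BJ)/def2-SVP and stay the same at both levels. This step's reaction energy reads -16.7 kcal/mol at M06-2X/def2-TZVP and -18.0 kcal/mol at ωB97M-V/def2-TZVP: the reaction energy shifts by -1.3 kcal/mol. Among the 151 steps counted for this class, the median shift is -1.2 kcal/mol and eight of ten fall between -1.7 kcal/mol and -0.7 kcal/mol; this step is among those counted and lies inside that span. For a further step of this class, take 1.2 kcal/mol off the value at M06-2X/def2-TZVP, and the result estimates its reaction energy at ωB97M-V/def2-TZVP, give or take 0.5 kcal/mol (how far the span above reaches from its median); such a margin covers the move from one level to the other and says nothing of the error left at the second. Worked on this step, -16.7 kcal/mol less 1.2 kcal/mol makes -17.9 kcal/mol, against -18.0 kcal/mol at ωB97M-V/def2-TZVP, a gap of 0.1 kcal/mol, inside the margin.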